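Start with what sits on the reacting carbons of `C[C@:5](c1ccco1)([CH2:2][CH:9]=[CH2:6])[CH:1]=[CH2:4]`. C5 is a quaternary carbon. It carries a methyl group, a furan ring attached through the carbon next to the ring oxygen, a vinyl group made of C1 and C4, and an allyl group that begins at the methylene C2 and runs through C9 to the terminal methylene C6. C4 is a terminal methylene as well. In the product `C/[C:5](c1ccco1)=[CH:1]/[CH2:4][CH2:6][CH:9]=[CH2:2]` the furan ring and the methyl group sit on a double bond, and the chain ends in a plain terminal alkene.

Reading one drawing against the other gives the list of changes. C2-C5 breaks. C6-C4 forms. C5-C1 rises to a double bond and C9-C2 rises to a double bond. C1-C4 drops to a single bond and C6-C9 drops to a single bond. The six reacting atoms make a ring of six at the transition state, and the shape treated here is the boat.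

What would one say from the drawings alone? The forecaster reasoned that the substituents on C5 weaken the bond to C2, and that the furan ring could stabilise whatever character develops at C5. It expected the boat to cost extra over a chair, and it expected the substitution to pull the barrier back below that of a bare diene through a boat. The forecaster argued that C6-C4 joins two unsubstituted chain ends, so that it should still be long when C2-C5 is already stretched. Bond breaking was expected to come before bond making. The forecaster judged the step to be energy-releasing, and it concluded that the transition state would be early. The forecaster pictured a single saddle with both bond changes running continuously, so the path should have one stage.

Now the computed path, with two conventions set down beforehand. On the energies, energies are given in electronic energy at B3LYP-D3(BJ)/def2-SVP in the gas phase, unless something else is named, and a barrier is counted from the minimum at the reactant end of the path. On the other quantities, the charges are IAO charges and the bond orders are of Wiberg's kind, in the IAO basis.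

The place to look at is the top of the profile, with an eye on the two bonds that span the ring: at 49% of the stretch of the path in which the bonds change the electronic energy at B3LYP-D3(BJ)/def2-SVP in the gas phase is 32.6 kcal/mol above the minimum at the reactant end of the path, with C6-C4 at 2.41 Å (bond order 0.28), C2-C5 at 2.32 Å (0.34). The climb to that point comes out as a barrier of 32.6 kcal/mol in electronic energy above the minimum at the reactant end of the path at B3LYP-D3(BJ)/def2-SVP in the gas phase. A single-point energy on the same geometries yields a barrier of 43.3 kcal/mol in electronic energy above the minimum at the reactant end of the path at ωB97M-V/def2-TZVP//B3LYP-D3(BJ)/def2-SVP in the gas phase. For the height of the hill, the blind forecast of 32.0 kcal/mol for the barrier in electronic energy above the minimum at the reactant end of the path at B3LYP-D3(BJ)/def2-SVP in the gas phase came out 0.6 kcal/mol too low, which counts as a hit.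

Where on the path does that top lie? The blind forecast that the transition state would be early does not hold: judged by how far the bond changes have come, the transition state is central.

Beyond the top, the same two bonds are again the thing to watch, now on the product side of the profile: at 76% of the stretch of the path in which the bonds change the electronic energy at B3LYP-D3(BJ)/def2-SVP in the gas phase is 23.7 kcal/mol above the minimum at the reactant end of the path, with C6-C4 at 2.05 Å (bond order 0.68), C2-C5 at 2.59 Å (0.09).

Which of the two bonds moves ahead of the other? The calculation marks where each one passes the midpoint of its own change: C2-C5 reaches half of its change at 38% of the stretch of the path in which the bonds change, and C6-C4 reaches half of its change at 63% of that stretch. As to the sequence, the blind forecast that C2-C5 would change before C6-C4 along the path holds: along the path C6-C4 lags behind C2-C5.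

That leaves the overall form of the profile from reactant end to product end. The forecast that the path would run in one stage holds: the path has a single stage.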